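The ring in which the bonds change has six atoms, and the reaction as drawn shows them: `C[C:9](=[CH2:1])[C:4](F)=[CH2:2].FC(F)[CH:8]=[O:7]>>C[C:9]1=[C:4](F)[CH2:2][C@@H:8](C(F)F)[O:7][CH2:1]1`. Going round it, they are C1, C9, C4, C2, C8 and O7. As drawn, from left to right, this step is a hetero-Diels-Alder reaction of a diene with a heterodienophile.

What does each partner bring to that ring? The four-carbon chain has two methylene ends, C1 and C2, with a methyl group on C9 and a fluorine on C4. The other partner carries a difluoromethyl group on C8, which is doubly bonded to O7.

Which atoms must join? C2, the methylene end beside the fluorine-bearing C4, meets C8, and C2-C8 forms. C1, beside the methyl-bearing C9, meets O7, and C1-O7 forms. C4-C9 rises to a double bond. C2-C4, C9-C1 and C8-O7 each drop to a single bond. The saddle point between the two sides is exo, with the difluoromethyl group as the reference group.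

How high is the climb to that saddle point? The level is ωB97M-V/def2-TZVP//B3LYP-D3(BJ)/def2-SVP in the gas phase, the energies are given in electronic energy and a barrier is counted from the separated molecules, unless something else is named. The calculation finds a barrier that comes to 18.8 kcal/mol in electronic energy above the separated molecules at ωB97M-V/def2-TZVP//B3LYP-D3(BJ)/def2-SVP in the gas phase.

Does another level give another figure on these same structures? With the saddle point and the minima on both sides kept as optimised at B3LYP-D3(BJ)/def2-SVP, the barrier in electronic energy above the separated molecules in the gas phase comes to 11.9 kcal/mol at B3LYP-D3(BJ)/def2-SVP, 10.9 kcal/mol at B3LYP-D3(BJ)/6-31G(d), 13.8 kcal/mol at PBE0-D3(BJ)/def2-TZVP, 18.2 kcal/mol at ωB97X-D/6-311+G(d,p) and 18.8 kcal/mol at ωB97M-V/def2-TZVP.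

How far does each level stand from the one that supplied the geometries? One comparison keeps the functional and changes the basis set. Going from B3LYP-D3(BJ)/def2-SVP to B3LYP-D3(BJ)/6-31G(d)//B3LYP-D3(BJ)/def2-SVP, in electronic energy in the gas phase, moves the barrier, counted from the separated molecules, by 1.0 kcal/mol: the two values count as about the same. The next changes both the functional and the basis set. Going from B3LYP-D3(BJ)/def2-SVP to PBE0-D3(BJ)/def2-TZVP//B3LYP-D3(BJ)/def2-SVP, in electronic energy in the gas phase, raises the barrier, counted from the separated molecules, by 1.9 kcal/mol. A further functional and basis set come last. Going from B3LYP-D3(BJ)/def2-SVP to ωB97X-D/6-311+G(d,p)//B3LYP-D3(BJ)/def2-SVP, in electronic energy in the gas phase, raises the barrier, counted from the separated molecules, by 6.3 kcal/mol.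

Does a surrounding solvent move the barrier? Two continuum models of one solvent come next. Going from the gas phase to a conductor-like polarizable continuum model of toluene at B3LYP-D3(BJ)/def2-SVP, in electronic energy, moves the barrier, counted from the separated molecules, by 0.3 kcal/mol: the two values count as about the same. Going from the gas phase to the SMD (solvation model based on density) continuum model of toluene at B3LYP-D3(BJ)/def2-SVP, in electronic energy, moves the barrier, counted from the separated molecules, by 0.0 kcal/mol: the two values count as about the same. A second solvent receives the same two models. Going from the gas phase to a conductor-like polarizable continuum model of acetonitrile at B3LYP-D3(BJ)/def2-SVP, in electronic energy, moves the barrier, counted from the separated molecules, by 0.6 kcal/mol: the two values count as about the same. Going from the gas phase to the SMD (solvation model based on density) continuum model of acetonitrile at B3LYP-D3(BJ)/def2-SVP, in electronic energy, moves the barrier, counted from the separated molecules, by 0.2 kcal/mol: the two values count as about the same.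

Where does the step lead? Its end is the closed ring, with the double bond between C4 and C9 and the difluoromethyl group on C8 beside O7.

The step has a -31.8 kcal/mol reaction energy in electronic energy between the minima at the two ends of the path at ωB97M-V/def2-TZVP//B3LYP-D3(BJ)/def2-SVP in the gas phase.

The path has a -30.6 kcal/mol reaction energy in electronic energy between the minima at the two ends of the path at B3LYP-D3(BJ)/def2-SVP in the gas phase.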